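Start with what sits on and next to the reacting atoms in this step: `C=[C:2](C/[C:3](C)=[CH:1]\N)[C:4](C)=O>>C=[C:2]1C[C@:3]1(C)[C@H:1](N)[C:4](C)=O`. What is called its class here: steps of two public data sets, computed anew, whose bonds form, break and change in order between the same elements and in the same pattern as this one's.

What does the reactant hold? You have an open chain with two carbon-carbon double bonds, and a methylene carbon links them. C1 and C3 are the two atoms of one of these double bonds. C1 bears the amino group and a hydrogen; C3 bears a methyl group and the linking methylene. The other double bond runs from C2 to a terminal methylene, and C2 also carries the linking methylene and an acetyl group. C4 is the carbonyl carbon of that acetyl group, so C4 bears a methyl group and a doubly bonded oxygen besides its bond to C2.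

Which bonds change? Compare the two sides, and begin with C4. It is bonded to C2 in the reactant and to C1 in the product. So C4-C2 breaks and C4-C1 forms, and the acetyl group now stands on a different carbon. C2-C3 forms as well, and C3-C1 drops to a single bond.

What do the reacting atoms make at the saddle point? There C1, C2, C3 and C4 form a ring of four atoms.

And what is new in the product? You now have a three-membered carbon ring, made of C2, C3 and the linking methylene. C2 holds the terminal methylene by a double bond outside that ring. C3 now bears the methyl group and C1. C1 now bears the amino group, a hydrogen and the acetyl group.

Barriers from the minimum at the reactant end of the path, in electronic energy, in the gas phase, on geometries optimised at B3LYP-D3(BJ)/def2-SVP. 75.4 kcal/mol at M06-2X/def2-TZVP, 76.1 kcal/mol at ωB97M-V/def2-TZVP: this step's barrier moves by +0.7 kcal/mol between the two. In its class, 256 steps computed alike, the same change comes to +0.8 kcal/mol in the median and to between -0.4 kcal/mol and +2.1 kcal/mol in eight of ten: this step lies inside that span. For a next step of this class computed alike: add the class's median to the barrier at M06-2X/def2-TZVP and allow for 1.3 kcal/mol: in eight of ten or more of these steps the sum lay that near the barrier at ωB97M-V/def2-TZVP. For this step too the sum came within the allowance: 76.2 kcal/mol, 0.1 kcal/mol from its barrier at ωB97M-V/def2-TZVP; taken as it is, the barrier at M06-2X/def2-TZVP misses that at ωB97M-V/def2-TZVP by 0.7 kcal/mol; this step is one of the 256 steps counted.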